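Notes to self, one step: `C[N-:7][N+:5]#[C:3]C(F)(F)F.CC(C)OC[C:4]#[CH:9]>>CC(C)OC[c:4]1[c:3](C(F)(F)F)[n:5][n:7](C)[cH:9]1`.

The forecaster reasoned that C3-C4 and N7-C9 would form in one transition state. As drawn, from left to right, this step is a 1,3-dipolar cycloaddition of a nitrile imine to an alkyne. Partner A is `C[N-:7][N+:5]#[C:3]C(F)(F)F`, which bears C3, N5 and N7, and partner B is `[CH:9]#[C:4]COC(C)C`, which bears C4 and C9.

Reading the drawing: C3 carries the trifluoromethyl group, and N7 carries the methyl group. N7 has the formal negative charge and N5 the formal positive charge. C4 and C9 are joined by a triple bond; C4 bears the ether methylene group, and C9 is the terminal carbon. Two bonds form, C3-C4 and N7-C9. In the drawn product a five-membered ring runs C3, N5, N7, C9, C4.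

The forecaster assumed that C3 would be the electrophilic end of the dipole and N7 the nucleophilic end. It judged the pairing of C3 with C4 to be the electronically less complementary of the two possible orientations. It expected a raised barrier from that pairing. The forecaster reasoned that the trifluoromethyl group would lower the frontier orbitals of the dipole but would not fully compensate for a weakly activated alkyne. The forecaster assumed that counting from a pre-complex of the two partners would add a further cost. For the geometry, the forecaster expected the carbon-carbon bond to lead. It pictured C3 reaching toward C4 ahead of N7 reaching C9, so C3-C4 should be the shorter of the two at the transition state. The forecaster concluded that a large driving force and two still extended bonds would make the transition state central.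

Now the calculation. What follows is free energy (low modes after Grimme, 1 atm) at ωB97M-V/def2-TZVP on geometries from B3LYP-D3(BJ)/def2-SVP in the gas phase, with each barrier counted from the complex of the two partners, wherever nothing else is named. The first height to write down is a barrier of 2.4 kcal/mol in electronic energy above the separated molecules at B3LYP-D3(BJ)/def2-SVP in the gas phase. The height to remember for this step is a barrier of 12.8 kcal/mol in free energy (low modes after Grimme, 1 atm) above the complex of the two partners at ωB97M-V/def2-TZVP//B3LYP-D3(BJ)/def2-SVP in the gas phase. The blind forecast of 24.0 kcal/mol for the barrier in free energy (low modes after Grimme, 1 atm) above the complex of the two partners at ωB97M-V/def2-TZVP//B3LYP-D3(BJ)/def2-SVP in the gas phase proved 11.2 kcal/mol too high.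

What does it cost to bend each partner into shape? The electronic distortion energy of partner B at B3LYP-D3(BJ)/def2-SVP in the gas phase, 4.4 kcal/mol, is smaller than that of partner A, 9.9 kcal/mol. Against that cost stands an electronic interaction energy of -12.0 kcal/mol between the two distorted partners at the transition state at B3LYP-D3(BJ)/def2-SVP in the gas phase. On the frontier orbitals, the gap from the HOMO of partner B to the LUMO of partner A at B3LYP-D3(BJ)/def2-SVP, 5.8 eV, is smaller than the gap from the HOMO of partner A to the LUMO of partner B at B3LYP-D3(BJ)/def2-SVP, 7.7 eV. For the whole step, the path carries a -106.6 kcal/mol reaction energy in free energy (low modes after Grimme, 1 atm) between the minima at the two ends of the path at ωB97M-V/def2-TZVP//B3LYP-D3(BJ)/def2-SVP in the gas phase.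

Next, the geometry of the saddle point, one new bond at a time. The optimised structure has C3-C4 at 2.36 Å at the transition state. The forecast of 2.20 Å for C3-C4 proved 0.16 Å too short. The second new bond stands with N7-C9 at 2.43 Å. The forecast of 2.50 Å for N7-C9 proved 0.07 Å too long, which counts as a hit. For scale, the finished ring has C3-C4 at 1.42 Å at the product end of the path and N7-C9 at 1.36 Å.

Then the electrons. Charges are IAO charges and bond orders are Wiberg bond orders in the IAO basis, at B3LYP-D3(BJ)/def2-SVP. The two new bonds carry a bond order of 0.21 for C3-C4 at the transition state and a bond order of 0.19 for N7-C9. Within the old framework the saddle point shows a bond order of 1.54 for N5-N7, a bond order of 2.02 for C3-N5 and a bond order of 2.65 for C4-C9. Along the path the bonds change in one stage. The structure has a synchronicity of 0.95 at the transition state. On average the two forming bonds stand at 15% of their change in bond order at the transition state. The blind forecast that the transition state would be central does not hold: the saddle point is early.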